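Take the reactant end of the path, `CC(=O)N(C)[C@@H:7](C)[C:2](=O)[N:3]=[N+:6]=[N-:1]`, with every bond as drawn. What has to be known is what stands where. C7 carries a hydrogen, a methyl group, an amide nitrogen that bears its own methyl and acetyl groups, and the carbonyl carbon C2. C2 is joined to its oxygen and to N3, and N3 opens a chain of three nitrogens that runs on through N6 to N1. N6 carries a formal positive charge and N1 a formal negative one. The other end of the path holds two molecules, `CC(=O)N(C)[C@@H:7](C)[N:3]=[C:2]=O` and `[N:6]#[N:1]`. In `CC(=O)N(C)[C@@H:7](C)[N:3]=[C:2]=O`, C7 is bonded directly to N3, and C2 stands between N3 and the oxygen. `[N:6]#[N:1]` consists of N6 and N1 alone.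

The step drawn here, read from left to right, is a Curtius rearrangement.

Set the two drawings side by side and the list of changes can be read off. C7-C2 breaks. N3-N6 breaks. C7-N3 forms. C2-N3 rises to a double bond, and N6-N1 is drawn double at one end of the path and triple at the other. So C7 changes its partner from C2 to N3, and two nitrogens leave.

The drawings stop there. How high is the barrier? Where does the transition state lie? Do the bonds change together or one after the other? How far apart in energy are the two ends?

Each answer needs a convention. By bond order is meant the Wiberg bond order in the IAO basis. Unless something else is named, an energy here is an electronic energy at B3LYP-D3(BJ)/def2-SVP in the gas phase, and a barrier is counted from the minimum at the reactant end of the path.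

Take the place of the transition state. Where on the path is it? The transition state lies at 18% of the stretch of the path in which the bonds change, and judged by how far the bond changes have come, the transition state is early.

Now the atoms. Three distances and their bond orders are what to look at: C7-N3, C7-C2 and N3-N6. At 18% of the stretch of the path in which the bonds change the electronic energy at B3LYP-D3(BJ)/def2-SVP in the gas phase is 32.0 kcal/mol above the minimum at the reactant end of the path, with C7-N3 at 2.27 Å (bond order 0.11), C7-C2 at 1.64 Å (0.73), N3-N6 at 1.73 Å (0.55).

How high, then, is the barrier? The climb comes out as a 32.0 kcal/mol barrier in electronic energy above the minimum at the reactant end of the path at B3LYP-D3(BJ)/def2-SVP in the gas phase. Beside it stands a 26.8 kcal/mol barrier in electronic energy above the minimum at the reactant end of the path at ωB97M-V/def2-TZVP//B3LYP-D3(BJ)/def2-SVP in the gas phase.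

The sequence is the next thing to check. Do the three bonds change together, or one after the other? Along the path N3-N6 changes before C7-N3, and along the path C7-C2 lags behind N3-N6. How does N3-N6 stand against the two carbon bonds at the transition state? N3-N6 is further along than C7-N3 at the transition state, and N3-N6 is further along than C7-C2 at the transition state. How many stages does the path have? The path has a single stage.

Next, look again at C7 and its two neighbours. Has N3 reached C7, how much still holds C7 to C2, and what remains of N3-N6? At 49% of the stretch of the path in which the bonds change the electronic energy at B3LYP-D3(BJ)/def2-SVP in the gas phase is 6.2 kcal/mol above the minimum at the reactant end of the path, with C7-N3 at 2.08 Å (bond order 0.36), C7-C2 at 1.97 Å (0.26), N3-N6 at 2.26 Å (0.05). At 49% of that stretch the path is not yet at its end: the energy there lies 55.8 kcal/mol above the minimum at the product end of the path. The step carries a reaction energy of -49.6 kcal/mol in electronic energy between the minima at the two ends of the path at B3LYP-D3(BJ)/def2-SVP in the gas phase. On the same geometries the more reliable ωB97M-V/def2-TZVP gives this step a reaction energy of -58.2 kcal/mol.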